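Which ring bond gives way here, and how high is the price of opening it? I write the step down: `C[Si](C)(C)O[C@H:2]1[CH2:5][CH:4]=[N:9]1>>C[Si](C)(C)O/[CH:2]=[N:9]/[CH:4]=[CH2:5]`. I start on the left. That side holds a four-membered ring. Going round it I meet C2, C5, C4 and N9. C2 carries a hydrogen and the oxygen of the trimethylsilyl ether. C5 is a methylene. C4 is double-bonded to N9. On the right I find an open chain running C2, N9, C4, C5, so C5-C2 breaks. I see no new bond between atoms that were apart. N9-C2 rises to a double bond. C5-C4 rises to a double bond. C4-N9 drops to a single bond. The oxygen stands on C2, at one end of the bond that breaks.

As drawn, from left to right, this step is a four-electron ring opening of a 1-azetine.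

I now have three questions. How long is C5-C2 at the saddle point? How far has each of the four bonds moved there? Which end of the breaking bond takes up electrons?

I take length first. The ring bond starts with C5-C2 at 1.57 Å at the reactant end of the path. The saddle point has C5-C2 at 2.05 Å at the transition state.

Next I need a measure of bonding. The bond orders are of Wiberg's kind, in the IAO basis and the charges are IAO charges, at B3LYP-D3(BJ)/def2-SVP. I find a bond order of 0.55 for C5-C2 at the transition state, beside a bond order of 1.32 for C5-C4. The remaining pair stands at a bond order of 1.21 for N9-C2 and a bond order of 1.60 for C4-N9. For the breaking bond, C5-C2 has made 45% of its change in bond order. The transition state is central. The path runs in one stage.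

Now the two ends of the breaking bond. The methylene end carries a charge of -0.31 e on C5 at the reactant end of the path, then a charge of -0.39 e on C5 at the transition state. The oxygen-bearing end carries a charge of 0.22 e on C2 at the reactant end of the path, then a charge of 0.23 e on C2 at the transition state.

That leaves the price. Energies are given in free energy (low modes after Grimme, 1 atm) at ωB97M-V/def2-TZVP//B3LYP-D3(BJ)/def2-SVP in the gas phase, unless something else is named, and a barrier is counted from the reactant at its lowest located minimum. The calculation gives a 22.2 kcal/mol barrier in free energy (low modes after Grimme, 1 atm) above the reactant at its lowest located minimum at ωB97M-V/def2-TZVP//B3LYP-D3(BJ)/def2-SVP in the gas phase. Where does the step end? In the calculation, it closes with a reaction energy of -16.9 kcal/mol in free energy (low modes after Grimme, 1 atm) between the separate, relaxed molecules of the two sides at ωB97M-V/def2-TZVP//B3LYP-D3(BJ)/def2-SVP in the gas phase.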